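`[Pd+:4]<-1<-2(<-[CH:6](C(OC)=O)=[CH2:1]1)(<-[P:3](C)(C)CCC[P:5]2(C)C)[c:2]1ccccc1[C@H]1Nc2c(C[C@H](C1)O)cc(cc2)C`

Next to the metal sit an aryl carbon C2, the alkene carbons C6 and C1 of a methyl acrylate, and the phosphorus atoms P3 and P5, all around palladium Pd4: `[Pd+:4]<-1<-2(<-[CH:6](C(OC)=O)=[CH2:1]1)(<-[P:3](C)(C)CCC[P:5]2(C)C)[c:2]1ccccc1[C@H]1Nc2c(C[C@H](C1)O)cc(cc2)C>>[Pd+:4]<-1<-2(<-[P:5](C)(CCC[P:3]1(C)C)C)[C@@H:6]([CH2:1][c:2]21c(cccc1)[C@H]1Nc2c(C[C@H](C1)O)cc(C)cc2)C(OC)=O`. Behind both energies and geometries stands OrbMol v2 (a neural network potential). Arrows mark atoms through which ligands lend electrons to the metal, and neighbouring carbons with arrows are held side-on as one unit. The ligands of Pd4 at the start include bis(dimethylphosphino)propane. Its three-carbon chain joins P3 to P5, and with Pd4 that makes a six-membered ring. The system is a singly charged cation, computed without a counterion.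

Now the groups further out. The aryl ring carries, on the carbon beside C2, a seven-membered ring that contains a nitrogen and is fused to a second benzene ring. The seven-membered ring holds a hydroxyl group, and the fused benzene ring holds a methyl group. C6 bears the methyl ester, and C1 is the methylene end of the alkene.

As drawn, the step is an insertion of an alkene into a bond between cationic palladium and an aryl carbon. As drawn, C2-C1 forms, Pd4-C1 breaks, C6-C1 drops from a double to a single bond, Pd4-C6 becomes a full single bond and Pd4-C2 loosens. In the final drawing C1 links C6 to the aryl ring, C6 sits on Pd4 with its ester and one hydrogen, and C6 has become a stereocentre.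

The drawing leaves several things open. How are the ligands arranged on Pd4, and how does the alkene lie? Does C2 leave the metal once C1 is bonded to it? How far must C1 travel to reach C2, and when does Pd4 release C1?

At the start C2 stands across Pd4 from P3, at the end C6 from P5, and no rearranged form was computed. The alkene starts in the plane of the other ligands, so no turn from an upright form is in the barrier. At the end C2 still fills a site on Pd4, and the drawing gives this looser hold as an arrow.

Take the new link first: C2-C1 is 2.61 Å in the starting form, 2.08 Å at the top of the barrier and 1.53 Å in the final form. In the starting form C6-C1 is 1.36 Å, at the top of the barrier 1.41 Å, in the final form 1.52 Å. On the metal side, Pd4-C2 moves from 2.08 Å in the starting form to 2.15 Å at the top of the barrier, and Pd4-C6 is 2.15 Å at the top of the barrier and 2.09 Å in the final form. Pd4-C1 moves from 2.38 Å in the starting form to 2.37 Å at the top of the barrier and to 2.75 Å in the final form. Turning to the chelate, Pd4-P3 is 2.40 Å in the starting form, 2.32 Å at the top of the barrier and 2.27 Å in the final form, and Pd4-P5 passes from 2.28 Å through 2.31 Å at the top of the barrier to 2.37 Å. The angle P3-Pd4-P5 is 89° in the starting form, 90° at the top of the barrier and 90° in the final form.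

OrbMol v2 imitates ωB97M-V/def2-TZVPD; a small network taught at that level on similar steps corrected its electronic energies. Now for the cost of the step. The measure is gas-phase electronic energy, from the first minimum. The insertion needs a barrier that comes to 4.6 kcal/mol. The barrier rests on a single starting conformer. The end lies 20.0 kcal/mol below the start. The final form then faces an activation barrier of 24.6 kcal/mol for the way back.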